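In `N#CC[N+:6]([B-:4](Cl)(Cl)[CH2:9][CH:3]=[CH2:1])=[CH2:7]>>N#CC[N:6]([B:4](Cl)Cl)[CH2:7][CH2:1][CH:3]=[CH2:9]` you have to make C1-C7 and break C9-B4.

The step drawn here, read from left to right, is a transfer of the allyl group from boron to the imine carbon within the adduct of an allylborane with an imine, over a ring of six, giving an aminoborane.

What does the reactant carry? N6 bears the positive formal charge and B4 the negative one, and these two atoms are bonded to each other. B4 holds two chlorines as well as C9, the methylene end of the allyl group, whose other end, C1, is a methylene carbon double-bonded to C3. N6 also bears a cyanomethyl group and stands in a double bond to C7, a methylene carbon. What becomes of the bonds next to the two you began with? N6-C7 drops to a single bond, C1-C3 drops to a single bond, and C3-C9 rises to a double bond. And the product? N6 and B4 carry no formal charge any more; B4 bears only the two chlorines and N6, and N6 bears a four-carbon chain through C7, with C9 as its free methylene end.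

On geometries from B3LYP-D3(BJ)/def2-SVP throughout: electronic energies in the gas phase, with barriers from the reactant at its lowest located minimum. The transition state computed for this step is a boat; the chair lies lower in energy. This step's barrier reads 12.5 kcal/mol at B3LYP-D3(BJ)/def2-SVP and 16.4 kcal/mol at ωB97M-V/def2-TZVP, a move by +3.9 kcal/mol. The moves of 192 steps computed alike in its class have the median +3.8 kcal/mol; eight of ten are found in the span from +2.8 kcal/mol to +4.7 kcal/mol: this step lies inside that span. On a next step computed alike the B3LYP-D3(BJ)/def2-SVP barrier and the class's median together estimate the barrier that ωB97M-V/def2-TZVP would give, allowance 1.0 kcal/mol: eight of ten or more of the steps counted came within the allowance. With no median added, this step's two barriers, 12.5 kcal/mol and 16.4 kcal/mol, are 3.9 kcal/mol apart; the class's median added gives a sum of 16.3 kcal/mol, 0.1 kcal/mol away: within the allowance. This step belongs to the 192 steps counted.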